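Look first at the drawing: `C[C:5](=O)[O:6][N-:2][C:4](=[O:1])[c:3]1ccco1>>C[C:5](=O)[O-:6].c1co[c:3]([N:2]=[C:4]=[O:1])c1`. The formal negative charge sits on N2. N2 is bonded to O6, which carries an acetyl group through C5, and to C4, a carbonyl carbon bearing O1. C4 is bonded to C3, and C3 belongs to a furan ring, with the ring oxygen right beside it. The ring has five atoms, one of them oxygen. On the right of the arrow stand a carboxylate ion and a furan with an isocyanate group on C3.

Two bonds break and one forms: N2-O6 breaks and C3-C4 breaks, while C3-N2 forms. C4-N2 rises to a double bond. As drawn, from left to right, this step is a Lossen rearrangement of an O-acyl hydroxamate anion to an isocyanate and a carboxylate ion.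

The drawing says what changes and leaves open what the change costs. How high is the saddle point between the two ends? Is there one height to quote, or does the answer depend on the kind of energy? And where does the step end up?

Any number needs its terms fixed: barriers are counted from the reactant at its lowest located minimum; unless something else is named they are given in electronic energy, in a conductor-like polarizable continuum model of water, at ωB97M-V/def2-TZVP//B3LYP-D3(BJ)/ma-def2-SVP (with p functions on hydrogen); the geometries were optimised in that medium too. The calculation gives a barrier of 31.7 kcal/mol in electronic energy above the reactant at its lowest located minimum at ωB97M-V/def2-TZVP//B3LYP-D3(BJ)/ma-def2-SVP (with p functions on hydrogen) in a conductor-like polarizable continuum model of water. That figure is a bare electronic energy, and a sceptic wants to know what the vibrations do to it.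

Does zero-point energy move the figure? With zero-point energy the step stands at a barrier of 29.1 kcal/mol in electronic energy with zero-point energy above the reactant at its lowest located minimum at ωB97M-V/def2-TZVP//B3LYP-D3(BJ)/ma-def2-SVP (with p functions on hydrogen) in a conductor-like polarizable continuum model of water. Next comes the thermal part. For the enthalpy, the step shows a barrier of 29.5 kcal/mol in enthalpy above the reactant at its lowest located minimum at ωB97M-V/def2-TZVP//B3LYP-D3(BJ)/ma-def2-SVP (with p functions on hydrogen) in a conductor-like polarizable continuum model of water. And the free energy? The harmonic treatment yields a barrier of 28.0 kcal/mol in free energy (harmonic, 1 atm) above the reactant at its lowest located minimum at ωB97M-V/def2-TZVP//B3LYP-D3(BJ)/ma-def2-SVP (with p functions on hydrogen) in a conductor-like polarizable continuum model of water.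

Soft vibrations pose a further question: how are they to be counted? The treatment of low modes after Grimme gives each vibration an entropy between that of a harmonic oscillator and that of a free rotor, closer to the rotor the softer the vibration, and leaves zero-point energy and enthalpy harmonic. Under that treatment the saddle point carries a barrier of 28.3 kcal/mol in free energy (low modes after Grimme, 1 atm) above the reactant at its lowest located minimum at ωB97M-V/def2-TZVP//B3LYP-D3(BJ)/ma-def2-SVP (with p functions on hydrogen) in a conductor-like polarizable continuum model of water.

The standard state is still open. For the harmonic treatment, the other standard state brings a barrier of 28.0 kcal/mol in free energy (harmonic, 1 M) above the reactant at its lowest located minimum at ωB97M-V/def2-TZVP//B3LYP-D3(BJ)/ma-def2-SVP (with p functions on hydrogen) in a conductor-like polarizable continuum model of water. For the Grimme treatment, it brings a barrier of 28.3 kcal/mol in free energy (low modes after Grimme, 1 M) above the reactant at its lowest located minimum at ωB97M-V/def2-TZVP//B3LYP-D3(BJ)/ma-def2-SVP (with p functions on hydrogen) in a conductor-like polarizable continuum model of water.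

Where does the step lead? The path ends with a reaction energy in electronic energy between the minima at the two ends of the path at ωB97M-V/def2-TZVP//B3LYP-D3(BJ)/ma-def2-SVP (with p functions on hydrogen) in a conductor-like polarizable continuum model of water that comes to -28.3 kcal/mol. It also has a reaction energy in electronic energy between the minima at the two ends of the path at B3LYP-D3(BJ)/ma-def2-SVP (with p functions on hydrogen) in a conductor-like polarizable continuum model of water that comes to -32.6 kcal/mol.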